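Bonds to make and break, labels as drawn in `C[N+:9]([C-:8](C1CCCC1)[CH:6]=[CH2:2])=[CH2:1]>>C[N:9]1[C:8](C2CCCC2)=[CH:6][CH2:2][CH2:1]1`: C1-C2 is the one to make, while C8-C6, N9-C1 and C6-C2 change order. The step drawn here, read from left to right, is a 1,5-electrocyclisation of a C-vinyl azomethine ylide.

Reactant first, atom by atom along the chain. C1 is a methylene end, double-bonded to N9. N9 carries the formal positive charge and a methyl group, and it has a single bond to C8. C8 carries the formal negative charge and the cyclopentyl group, and it has a single bond to C6. C6 bears one hydrogen and is double-bonded to C2, the second methylene end. So the reacting atoms make an open chain of five, C1, N9, C8, C6, C2, with a methylene carbon at each terminus and the two formal charges on neighbouring atoms.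

Now the changes. The two termini meet: C1-C2 forms, and that closes the chain on itself. C8-C6 rises to a double bond. C6-C2 drops to a single bond, and N9-C1 drops to a single bond as well. Nothing breaks outright, and all the atoms stay in one molecule. The bonds to the methyl group and to the cyclopentyl group stay as drawn.

New in the product: a five-membered ring with nitrogen in it, both formal charges gone, and the ring's one double bond at C8-C6, with C8 bearing the cyclopentyl group.

Barriers from the reactant at its lowest located minimum, in electronic energy, in the gas phase, on geometries optimised at B3LYP-D3(BJ)/def2-SVP. This step's barrier is 10.4 kcal/mol at B3LYP-D3(BJ)/def2-SVP and 8.3 kcal/mol at ωB97M-V/def2-TZVP: it moves by -2.1 kcal/mol. For that change the class's median is -1.6 kcal/mol over 93 steps computed alike; eight of ten lie between -1.9 kcal/mol and -0.6 kcal/mol; this step lies under the lower end of that span. A next step of this class computed alike: its barrier at B3LYP-D3(BJ)/def2-SVP plus the class's median, give or take 1.0 kcal/mol, is what to expect at ωB97M-V/def2-TZVP: it held in eight of ten or more of these steps. For this step the sum is 8.8 kcal/mol and the barrier at ωB97M-V/def2-TZVP 8.3 kcal/mol: 0.5 kcal/mol apart, within the allowance; that allowance is the span's longer side: a step can lie beyond the nearer end of the span and within the allowance; taken as it is, the barrier at B3LYP-D3(BJ)/def2-SVP misses that at ωB97M-V/def2-TZVP by 2.1 kcal/mol; this step is one of the 93 steps counted.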